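`CC(C)[C:2]#[N+:4][O-:3].C[C:9]([N+](=O)[O-])=[CH2:5]`

Both reactions join the same nitrile oxide, `CC(C)[C:2]#[N+:4][O-:3]`, to a disubstituted alkene. Its carbon C2 carries an isopropyl group, and its oxygen O3 is the other reacting end. The alkene has a methylene end, C5, and a substituted end, C9, which bears a methyl group and the group that varies. In the nitro member the alkene is `[CH2:5]=[C:9](C)[N+](=O)[O-]`; in the fluoro member it is `[CH2:5]=[C:9](C)F`. C2-C5 and O3-C9 form, and the reacting atoms make a ring of five atoms at the transition state. The varied group sits directly on C9, an atom that gains a bond.

The forecaster reasoned that a nitrile oxide with a simple alkyl on its carbon would behave mostly as a nucleophile at C2, mistaking that carbon for its nucleophilic end, which is the oxygen O3. Its reactivity should then depend on how low the empty orbital of the alkene sat. The forecaster thought that the nitro group would pull that orbital down sharply and concentrate it on C5. The forecaster judged that fluorine would leave the alkene essentially unactivated. The forecaster assumed that any loss of conjugation in the nitro member would be secondary to this orbital effect. The forecaster concluded that the nitro member would have the lower barrier by a gap of a stated size.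

Barriers are counted from the separated molecules; unless something else is named they are given in electronic energy, in the gas phase, at ωB97M-V/def2-TZVP//B3LYP-D3(BJ)/def2-SVP. The blind forecast that the nitro member would have the lower barrier holds: the barrier in electronic energy above the separated molecules at ωB97M-V/def2-TZVP//B3LYP-D3(BJ)/def2-SVP in the gas phase for the fluoro member, 14.5 kcal/mol, is higher than that for the nitro member, 10.0 kcal/mol. On the size of the difference, the blind forecast of 4.0 kcal/mol for the gap by which the nitro member would lie below the other, both barriers taken in electronic energy above the separated molecules at ωB97M-V/def2-TZVP//B3LYP-D3(BJ)/def2-SVP in the gas phase, came out 0.5 kcal/mol too small, which counts as a hit. In the calculation, the barrier in electronic energy above the separated molecules at ωB97M-V/def2-TZVP//B3LYP-D3(BJ)/def2-SVP in the gas phase of the nitro member lies 4.5 kcal/mol below that of the fluoro member.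

Each member now has its own transition state to examine. The varied group stands on C9. The bond to ask about is O3-C9, and then C2-C5 at the methylene end. By bond order is meant the Wiberg bond order in the IAO basis, at B3LYP-D3(BJ)/def2-SVP. The two members are about the same in the mean share of their change in bond order that the two forming bonds have made, the share of its change in bond order that C2-C5 has made and the share of its change in bond order that O3-C9 has made, all at the transition state. Placed on the path, the transition state is early in both members.

How evenly do the two bonds change in each member? The synchronicity at the transition state of the fluoro member, 0.78, is larger than that at the transition state of the nitro member, 0.72.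

What remains is where the step ends. The nitro member closes to `CC(C)[C:2]1=[N:4][O:3][C@:9](C)([N+](=O)[O-])[CH2:5]1` and the fluoro member to `CC(C)[C:2]1=[N:4][O:3][C@@:9](C)(F)[CH2:5]1`. In both products C2-N4 is drawn as a double bond and C5-C9 as a single bond. The reaction energy in electronic energy between the separate, relaxed molecules of the two sides at ωB97M-V/def2-TZVP//B3LYP-D3(BJ)/def2-SVP in the gas phase for the nitro member, -52.5 kcal/mol, is higher than that for the fluoro member, -57.0 kcal/mol.

One further comparison of the two barriers remains, and the barrier in electronic energy above the separated molecules at B3LYP-D3(BJ)/def2-SVP in the gas phase for the nitro member, 4.9 kcal/mol, is lower than that for the fluoro member, 9.8 kcal/mol.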